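Notes to self on the shift of the hydroxylamino nitrogen in `C=C(C)C(=O)NO`. What the forecaster could see: the two drawn structures, the bonds that change, the level and the medium. What it could not see: any computed number. The whole step is `C[C:6]([C:2](=[O:7])[NH:3]O)=[CH2:5]>>C[C:6](=[C:2]=[O:7])[CH2:5][NH:3]O`.

Reading the structures only. N3 sits on the carbonyl carbon C2 and carries a hydroxyl group. C2 is joined to C6, which bears a methyl group and the methylene end C5. In the product `C[C:6](=[C:2]=[O:7])[CH2:5][NH:3]O`, N3 sits on C5. So N3-C5 forms and N3-C2 breaks. C6-C5 drops to a single bond, and C2-C6 rises to a double bond. The reacting atoms N3, C2, C6 and C5 close a ring of four atoms at the saddle point.

Now the forecaster's route to its guesses. The forecaster reasoned that a shift of a bonded group across three carbons through four centres would suffer from poor orbital overlap, so it expected a barrier above those of ordinary polar rearrangements. It thought the hydroxyl group on nitrogen should do nothing to help, and that the methyl group would help only slightly. It expected no help from the medium either. The forecaster assumed that the step costs energy, so the transition state should look like the product. Both partial bonds were expected to be long, and the forming bond should be the shorter of the two. The forecaster concluded that the transition state would be late.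

On to the calculation, geometry before energy. At the saddle point the new contact appears as N3-C5 measuring 1.89 Å at the transition state, against N3-C5 measuring 1.46 Å at the product end of the path. The blind forecast of 1.95 Å for N3-C5 at the transition state is 0.06 Å longer than the calculated value and counts as a hit. The old bond starts as N3-C2 measuring 1.37 Å at the reactant end of the path, and the optimised saddle point has N3-C2 measuring 1.52 Å at the transition state. On this second distance, the forecast of 2.10 Å for N3-C2 is 0.58 Å longer than the calculated value. The guess that the forming bond would be the shorter of the two at the transition state does not hold.

How far have the bonds come? A convention is needed here: by bond order is meant the Wiberg bond order in the IAO basis, by charge the IAO charge. The two bonds to nitrogen show up as N3-C5 with a bond order of 0.57 at the transition state and N3-C2 with a bond order of 0.86. In terms of progress, N3-C5 stands at 55% of its change in bond order, while N3-C2 stands at 29% of its change in bond order. For the pair, the two forming and breaking bonds have made 42% of their change in bond order on average. The carbon frame has C6-C5 with a bond order of 1.28 and C2-C6 with a bond order of 1.32. Regarding the place of the saddle point on the path, the blind forecast that the transition state would be late does not hold: this is a central transition state.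

As for the course of the path, the path runs in two stages through a single transition state, with no minimum between them, and along the path N3-C2 lags behind N3-C5.

Energies come next, and the convention for them: the level is B3LYP-D3(BJ)/def2-SVP in the gas phase and the energies are given in electronic energy, unless something else is named; a barrier is counted from the minimum at the reactant end of the path. The step ends with a 22.7 kcal/mol reaction energy in electronic energy between the minima at the two ends of the path at B3LYP-D3(BJ)/def2-SVP in the gas phase. Single points with the two other functionals yield a 56.6 kcal/mol barrier in electronic energy above the minimum at the reactant end of the path at M06-2X/def2-TZVP//B3LYP-D3(BJ)/def2-SVP in the gas phase and a 55.5 kcal/mol barrier in electronic energy above the minimum at the reactant end of the path at ωB97M-V/def2-TZVP//B3LYP-D3(BJ)/def2-SVP in the gas phase. The climb at the level of the geometry comes out as a 54.2 kcal/mol barrier in electronic energy above the minimum at the reactant end of the path at B3LYP-D3(BJ)/def2-SVP in the gas phase. The blind forecast of 55.0 kcal/mol for the barrier in electronic energy above the minimum at the reactant end of the path at B3LYP-D3(BJ)/def2-SVP in the gas phase lies 0.8 kcal/mol over the calculated value and counts as a hit.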